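Acetoxy member: `N#CC[N:8]=[N+:1]=[N-:5].CC(=O)O[CH:2]=[C:7](C)C>>CC(=O)O[C@@H:2]1[N:5]=[N:1][N:8](CC#N)[C:7]1(C)C`

Formyl member: `N#CC[N:8]=[N+:1]=[N-:5].C[C:7](C)=[CH:2]C=O>>C[C:7]1(C)[N:8](CC#N)[N:1]=[N:5][C@H:2]1C=O`

One class holds both reactions shown: taken from left to right as drawn, either one is a 1,3-dipolar cycloaddition of an azide to an alkene.

Single change between the two: the group on C2. The acetoxy member has an acetoxy group there, bonded to C2 through its ester oxygen; the formyl member has a formyl group, bonded to C2 through its carbonyl carbon. Each left-hand side holds two molecules. One is the same azide in both: a nitrogen chain N8, N1, N5, with a cyanomethyl group on N8 and formal charges on N1 and N5. The other is an alkene with a C7-C2 double bond, C7 carrying two methyl groups and C2 one hydrogen plus the changed group. Each right-hand side is a single molecule with a five-membered ring of C2, N5, N1, N8 and C7, and no formal charges. Same bond changes in both members: N8-C7 and N5-C2 are new bonds, C7-C2 drops to a single bond, and N8-N1 drops to a single bond. No connection between two atoms is gone. The changed group stands directly on an atom whose bonds change, on both sides of each reaction: on the alkene carbon C2 at the left, and on the ring carbon C2, bonded to N5 and C7, at the right.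

Only the medium changes; the reaction energies stay electronic and at B3LYP-D3(BJ)/def2-SVP; in the solvent model no structure is relaxed again: reactants and products stand as optimised in the gas phase; reaction energies are ranked with their signs, the more negative being the lower, and not ranked at 1.0 kcal/mol or less apart; a reaction energy is, for both members, the difference between the separate, relaxed molecules of the two sides, left-hand side subtracted from right-hand side.

For the reaction energy in the gas phase the calculation returns -29.9 kcal/mol for the acetoxy member and -24.2 kcal/mol for the formyl member: the acetoxy member is lower in reaction energy by 5.7 kcal/mol.

In a conductor-like polarizable continuum model of acetonitrile the reaction energy of the acetoxy member is -31.2 kcal/mol and that of the formyl member -23.8 kcal/mol; the difference comes to 7.4 kcal/mol, and the lower value belongs to the acetoxy member.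

The formyl member's reaction energy less the acetoxy member's equals the energy of an exchange on paper, in which the formyl member's reaction runs forwards and the acetoxy member's backwards.

From the gas phase to the conductor-like model of acetonitrile, -1.3 kcal/mol is the shift of the acetoxy member's reaction energy and +0.4 kcal/mol that of the formyl member's; the difference between the two changes by 1.7 kcal/mol, from +5.7 kcal/mol to +7.4 kcal/mol.

Within the class (837 counted pairs from 758 reactions), the median shift of a reaction energy is 1.0 kcal/mol in size, the median change of a difference 0.5 kcal/mol; eight in ten differences change by 1.3 kcal/mol or less; 574 pairs can be ranked in the gas phase, and in the conductor-like model of acetonitrile the ranking is unchanged in 505, reversed in 8 and lost, as too close, in 61; this pair was itself counted for the class.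

Looking ahead to the next pair of this class, the difference in the conductor-like model of acetonitrile can be put equal to the one in the gas phase, a rule that is off by 1.3 kcal/mol or less eight times out of ten; the lower member stays the lower in 505 of 574 pairs that can be ranked; single reaction energies are shifted at least twice as much, 1.0 kcal/mol against 0.5 kcal/mol in the median; the counts compare one setting with the other and give no verdict on the continuum model.

In this pair the difference changes by 1.7 kcal/mol, outside the rule's 1.3 kcal/mol; in the gas phase as in the conductor-like model of acetonitrile, the lower reaction energy belongs to the acetoxy member.

How often such an estimate holds was counted on some computed cases of the class; for further cases it may hold less often.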